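I start at the reactant end, with every bond still as drawn. The structure is `[H]/N=[C:1](CO)\[O+:4]=[C-:2]\[H]`. I read it atom by atom. C1 carries an imine nitrogen, a hydroxymethyl group and O4. O4 bears a formal positive charge and is drawn with a double bond to C2. C2 bears a formal negative charge and a single hydrogen. C1 and C2 are both attached to O4, with nothing drawn between them.

Now the product, `[H]/N=[C:1](/CO)[CH:2]=[O:4]`. Here C2 is an aldehyde carbon, attached to C1 and still holding O4. O4 has let go of C1. The imine and the hydroxymethyl group on C1 are still there.

I list what has to happen. C1-C2 forms. C1-O4 breaks. The three reacting atoms C1, C2 and O4 make a ring of three atoms at the transition state. The carbon C1 moves across from O4 to C2, in effect.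

My questions. Where do the atoms stand near the start of the stretch in which the bonds change? How high is the barrier? Where along that stretch does the transition state lie? Does the new bond go in step with the old one, or one after the other? And where do the atoms stand on the product side?

I need conventions before I look at anything. For the bonds, bond orders are Wiberg bond orders in the IAO basis. For the energies, what follows is electronic energy at B3LYP-D3(BJ)/def2-SVP in the gas phase wherever nothing else is named, with each barrier counted from the minimum at the reactant end of the path.

I go to the start of the stretch and look at the gap between the two carbons and at the carbon-oxygen link. In the calculation, at 3% of the stretch of the path in which the bonds change the electronic energy at B3LYP-D3(BJ)/def2-SVP in the gas phase is 7.0 kcal/mol above the minimum at the reactant end of the path, with C1-C2 at 2.14 Å (bond order 0.05), C1-O4 at 1.43 Å (0.86).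

Next I want the top of the path. I ask for its place. The computed path answers that the transition state lies at 47% of the stretch of the path in which the bonds change. The height there is a barrier in electronic energy above the minimum at the reactant end of the path at B3LYP-D3(BJ)/def2-SVP in the gas phase that comes to 23.6 kcal/mol. A second energy on the same geometry yields a barrier in electronic energy above the minimum at the reactant end of the path at ωB97M-V/def2-TZVP//B3LYP-D3(BJ)/def2-SVP in the gas phase that comes to 24.9 kcal/mol.

Now I walk past the top, toward the aldehyde. I look at the same two distances again, and at the energy beside them. On that side, at 75% of the stretch of the path in which the bonds change the electronic energy at B3LYP-D3(BJ)/def2-SVP in the gas phase is 7.3 kcal/mol above the minimum at the reactant end of the path, with C1-C2 at 1.56 Å (bond order 0.88), C1-O4 at 1.72 Å (0.31).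

One question is left open. Which of the two bonds moves first? I have two bonds sharing C1, one to be made and one to be given up. I settle it with the sequence that the calculation itself assigns: along the path C1-C2 changes before C1-O4.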